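In `C[C:4](C)=[C:8]=O.C[C:2]#[CH:7]>>C[C:4]1(C)[C:8](=O)[C:2](C)=[CH:7]1`, which bonds have to be made and broken, and what barrier does the step have?

As drawn, from left to right, this step is a [2+2] cycloaddition of a ketene with an alkyne to a cyclobutenone. Two bonds have to be made, C4-C7 and C8-C2, and neither exists in the reactants. No bond between the labelled atoms breaks outright: C4-C8 drops to a single bond, and C2-C7 drops to a double bond.

Now take the two molecules in turn and see what stands at each of these atoms. The ketene is dimethylketene, `C[C:4](C)=[C:8]=O`. Its C4 carries two methyl groups and is double-bonded to C8. Its C8 carries no carbon substituent and has two double bonds, one to C4 and one to the oxygen atom. The alkyne is propyne, `C[C:2]#[CH:7]`. Its C2 carries one methyl group, its C7 carries one hydrogen atom, and a triple bond joins the two.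

Reading the labels across the two molecules gives the pairing as drawn. The carbon with two methyl groups, C4, is joined to the alkyne carbon with the hydrogen atom, C7. The central ketene carbon, C8, is joined to the alkyne carbon with the methyl group, C2.

What is new in the product, `C[C:4]1(C)[C:8](=O)[C:2](C)=[CH:7]1`, is a ring of four carbon atoms. C4 is now a ring carbon with two methyl groups, C8 is a ring carbonyl carbon, and the double bond of the ring lies between C2, with its methyl group, and C7, with its hydrogen atom.

The geometries come from B3LYP-D3(BJ)/def2-SVP; the barriers, electronic energies in the gas phase, count from the separated molecules. Between B3LYP-D3(BJ)/def2-SVP and B3LYP-D3(BJ)/def2-TZVP this step's barrier moves by +2.9 kcal/mol: from 22.9 kcal/mol to 25.8 kcal/mol. That move has a median of +2.9 kcal/mol in its class (33 steps computed alike) and runs from +2.2 kcal/mol to +3.8 kcal/mol in eight of ten: this step lies inside that span. The barrier at B3LYP-D3(BJ)/def2-SVP with the class's median added came within 0.9 kcal/mol of the barrier at B3LYP-D3(BJ)/def2-TZVP in eight of ten or more of these steps: allow for as much on a next step of the class. On this step itself 22.9 kcal/mol with the median added gives 25.8 kcal/mol, 0.0 kcal/mol from the 25.8 kcal/mol at B3LYP-D3(BJ)/def2-TZVP: within that allowance; with nothing added the two barriers lie 2.9 kcal/mol apart; this step is one of the 33 steps counted.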